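`F[C:6]1=[C:2](Cl)[CH2:7][C:9](=[O:3])[CH2:4]1`

A: C4-C9 and C7-C9 are the two bonds that have to break in `F[C:6]1=[C:2](Cl)[CH2:7][C:9](=[O:3])[CH2:4]1>>[O+:3]#[C-:9].F[C:6](=[CH2:4])[C:2](Cl)=[CH2:7]`, and no new bond forms between atoms that were apart.

B: Where do those two bonds sit in the ring?

A: Both end at C9, the carbonyl carbon of the five-membered ring of `[O:3]=[C:9]1[CH2:4][C:6](F)=[C:2](Cl)[CH2:7]1`. C9 carries O3 and stands between the two methylene carbons, C4 and C7. The other two ring atoms are C6, which bears fluorine, and C2, which bears chlorine, and a double bond joins them.

B: So the carbonyl carbon leaves with its oxygen. What is left at C9?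

A: O3 is its one partner, and the fragment is carbon monoxide, `[C-:9]#[O+:3]`. As drawn, it has a triple bond, with a formal plus on O3 and a formal minus on C9.

B: And the four carbons left behind?

A: Read along the ring from C4: C6, C2, C7, then back to C9. Take C9 away and C4, C6, C2 and C7 remain as an open chain in that same sequence. That chain is the diene `[CH2:4]=[C:6](F)[C:2](=[CH2:7])Cl`, with methylene ends at C4 and C7. C4-C6 rises to a double bond, C2-C7 rises to a double bond, and C6-C2 drops to a single bond.

B: Do the halogens or the hydrogens take any part?

A: Fluorine stays on C6 and chlorine stays on C2, and the four methylene hydrogens stay on their carbons. One molecule with one ring becomes two open molecules, in one step.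

B: What does it cost to reach the saddle point of that step?

A: No structure was relaxed in a solvent: each number there rests on single points at the gas-phase geometries and is set against the gas phase; energies are electronic, at B3LYP-D3(BJ)/def2-SVP, the barrier counted from the minimum at the reactant end of the path; 0.5 kcal/mol or less counts as about the same. For extruding C9 with O3 from the ring, the calculation finds a barrier of 53.9 kcal/mol in the gas phase.

B: For acetonitrile, the conductor-like model raises the barrier by 1.6 kcal/mol; SMD raises it by 3.7 kcal/mol.

A: For toluene, the conductor-like model raises the barrier by 1.0 kcal/mol; SMD raises it by 3.1 kcal/mol.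

B: In the conductor-like model the barrier comes out 0.6 kcal/mol higher in acetonitrile than in toluene.

A: Charges are IAO charges. The labelled atoms are the five ring carbons C2, C4, C6, C7 and C9 and the carbonyl oxygen O3, and at them C4-C9 and C7-C9 break, C4-C6 and C2-C7 rise to double bonds, C9-O3 rises to a triple bond and C6-C2 drops to a single bond.

B: The labelled atoms bear 0.37 e less charge, whatever its sign, at the transition state than at the reactant end of the path.

A: In every 100 steps computed alike whose labelled atoms bear over 0.10 e less charge, signs aside, at the transition state, acetonitrile in the conductor-like model lowers the barrier in 31, raises it in 32 and leaves it about the same in 37: this step belongs to the 32 with the higher barrier; in SMD acetonitrile raises this step's barrier.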